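What the forecaster has in front of it is the drawing: the two structures, the bonds that change, the level and the medium, and the questions. What it lacks is any number from the calculation, and we should keep that in mind as we go along. Let us put the step on the board: `C=C[C:6]([CH:7]=[CH2:2])=[O:5].CO[C:1](OC)=[CH2:8]>>C=C[C:6]1=[CH:7][CH2:2][CH2:8][C:1](OC)(OC)[O:5]1`.

The step drawn here, read from left to right, is a hetero-Diels-Alder reaction of a heterodiene with an alkene.

Partner A is `C=C[C:6](=[O:5])[CH:7]=[CH2:2]`, which bears C2, O5, C6 and C7, and partner B is `[CH2:8]=[C:1](OC)OC`, which bears C1 and C8. Let us read the drawing slowly. C6 is the carbonyl carbon and carries O5. C7 and C2 make up one vinyl group on C6, and the other vinyl group stays untouched from left to right. C1 carries two methoxy groups, and C8 is its methylene end. Two bonds form, C2-C8 and O5-C1. C7-C6 rises to a double bond, while C2-C7, C6-O5 and C8-C1 each drop to a single bond. The product on the right of the arrow holds a six-membered ring.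

Now we follow the forecaster. It reasoned that the carbonyl oxygen would pull density out of the conjugated vinyl group. It reasoned that the two methoxy groups would push density onto C8. C8 should then attack C2, and O5 should close onto C1 only afterward. At the transition state C2-C8 should be substantially formed, and O5-C1 should still be long. The forecaster judged the two partners a well-matched pair, and it expected that match to keep the barrier down. It concluded that the transition state should sit early on the path, closer to the reactants than to the product.

Now we turn to the calculation, and the height of the climb comes up straight away. Energies are given in electronic energy at ωB97M-V/def2-TZVP//B3LYP-D3(BJ)/def2-SVP in the gas phase and a barrier is counted from the complex of the two partners, unless something else is named. One barrier on the board is a barrier of 2.1 kcal/mol at B3LYP-D3(BJ)/def2-SVP in the gas phase, in electronic energy, above the separated molecules. The one we care about here is a barrier of 15.4 kcal/mol at ωB97M-V/def2-TZVP//B3LYP-D3(BJ)/def2-SVP in the gas phase, in electronic energy, above the complex of the two partners. The blind forecast of 12.0 kcal/mol for the barrier in electronic energy above the complex of the two partners at ωB97M-V/def2-TZVP//B3LYP-D3(BJ)/def2-SVP in the gas phase came out 3.4 kcal/mol too low.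

What about the other end of the path? There we write down a reaction energy of -33.1 kcal/mol at ωB97M-V/def2-TZVP//B3LYP-D3(BJ)/def2-SVP in the gas phase, in electronic energy, between the minima at the two ends of the path.

Let us go back to the top of the climb and ask what it costs to bend each molecule. The bill opens with 13.7 kcal/mol of electronic energy to distort partner A into its transition-state shape at B3LYP-D3(BJ)/def2-SVP in the gas phase. Next to it we write 9.9 kcal/mol of electronic energy to distort partner B into its transition-state shape at B3LYP-D3(BJ)/def2-SVP in the gas phase. On the other side of the board stands an electronic interaction energy of -21.4 kcal/mol between the two distorted partners at the transition state at B3LYP-D3(BJ)/def2-SVP in the gas phase.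

Now the geometry, one forming bond at a time. The optimised structure has C2-C8 measuring 2.00 Å at the transition state. The forecast of 2.15 Å for C2-C8 came out 0.15 Å too long, which counts as a hit.

The oxygen end of the new ring comes next. Here the structure shows O5-C1 measuring 2.78 Å. The forecast of 2.75 Å for O5-C1 came out 0.03 Å too short, which counts as a hit.

For a sense of scale, the finished ring has C2-C8 measuring 1.53 Å at the product end of the path and O5-C1 measuring 1.42 Å.

Lengths alone leave us short of a full description, and we want the electrons on the board as well. Charges are IAO charges and bond orders are Wiberg bond orders in the IAO basis, at B3LYP-D3(BJ)/def2-SVP. Let us begin with the flow between the molecules: partner A has taken up 0.37 e of charge at the transition state, and partner B has given up 0.37 e of charge at the transition state.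

Then the bonds. The calculation has a C2-C8 bond order of 0.50 at the transition state and an O5-C1 bond order of 0.07. The bonds of the old framework deserve a line each on the board. We write a C7-C6 bond order of 1.28, a C2-C7 bond order of 1.39 and a C6-O5 bond order of 1.51. Beside these goes a C8-C1 bond order of 1.33.

How does the path itself run? The path runs in one stage. Along the path C2-C8 changes before O5-C1.

How far have the two forming bonds come at the top? C2-C8 has made 50% of its change in bond order at the transition state. O5-C1 has made 7% of its change in bond order. On average the two forming bonds stand at 28% of their change in bond order. The blind forecast that the transition state would be early holds: this is an early transition state.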